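The imine in `C/[C:5]([CH3:8])=[CH:2]/[CH:4]=[N:7]/c1ccccc1F>>C[C:5](=[CH2:8])/[CH:2]=[CH:4]\[NH:7]c1ccccc1F` carries a phenyl ring on N7, with fluorine on the ring carbon next to the one bonded to N7. N7 bears no hydrogen; it is doubly bonded to C4, which bears one hydrogen and is singly bonded to C2. C2 also bears one hydrogen and is doubly bonded to C5, the carbon that holds two methyl groups. One of these methyl groups is C8, with H8 among its three hydrogens; as drawn, C8 stands cis to C4 across the C5-C2 double bond, and the other methyl group stands trans to C4. C8 and N7 are the two ends of the chain C8, C5, C2, C4, N7. H8 moves from one end of this chain to the other: the H8-C8 bond breaks and the H8-N7 bond forms. Along the chain, C8-C5 rises to a double bond, C5-C2 drops to a single bond, C2-C4 rises to a double bond, and C4-N7 drops to a single bond. The product is a dienamine in which C8 is a methylene end, N7 bears the former H8 and the ring, and C5 and N7 stand cis across C2-C4.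

This reaction's class has a card (the numbers of one class's reactions, counted together), which rests on 38 reactions of our own computing; each is, as drawn, a [1,5] sigmatropic shift of hydrogen from a methyl group, cis to the imine carbon and facing the lone pair of nitrogen, to the nitrogen of a 1-azadiene, giving a dienamine; without exception they start from an aldimine of 3-methylbut-2-enal with a carbon group on nitrogen or an N-methyl aldimine of a 2-substituted 3-methylbut-2-enal. Measured from the minimum at the reactant end of the path, every barrier here is an electronic energy at ωB97M-V/def2-TZVP//B3LYP-D3(BJ)/def2-SVP in the gas phase. The card's barriers have a median of 28.9 kcal/mol; eight of ten lie between 28.1 kcal/mol and 29.5 kcal/mol. The card checks itself: one member is left out and estimated by the median of the rest, and so each in turn; the mean miss is 0.5 kcal/mol, and for 100% of the members the estimate comes within two kcal/mol. The estimate for this reaction is 29.0 kcal/mol: the median of the members beside it. The barrier that the calculation finds for this reaction is 28.4 kcal/mol. Against the card's middle eight tenths this barrier lies inside the span. At 0.6 kcal/mol too high, the estimate's miss is about as large as the card's mean error of 0.5 kcal/mol. At the saddle point, for H8-N7 eight of ten of the card's reactions have 1.31 Å to 1.33 Å, the card estimates 1.32 Å, and the calculation gives 1.33 Å; for H8-C8 eight of ten of the card's reactions have 1.39 Å to 1.41 Å, the card estimates 1.40 Å, and the calculation gives 1.40 Å.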